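`C[C@@H:7]1[C:1](c2ccc(Br)cc2)=[CH:6][CH2:8][S:3]1(=O)=O`

The five-membered ring of the reactant holds one sulfur atom, S3, which carries two oxygen atoms and is bonded to two carbons, C7 and C8. C7 bears a methyl group and a hydrogen and is a stereocentre. C8 is a methylene carbon. Between them lies the ring double bond C1-C6: C1, the neighbour of C7, carries a phenyl ring with a bromine atom para to the point of attachment, and C6, the neighbour of C8, carries a hydrogen. The step as drawn is `C[C@@H:7]1[C:1](c2ccc(Br)cc2)=[CH:6][CH2:8][S:3]1(=O)=O>>C/[CH:7]=[C:1](/c1ccc(Br)cc1)[CH:6]=[CH2:8].O=[S:3]=O`. As drawn, from left to right, this step is a cheletropic loss of sulfur dioxide from a 3-sulfolene to a diene. C7-S3 and C8-S3 break, and S3 leaves with its two oxygen atoms. In the open chain that remains, C7-C1 rises to a double bond, C6-C8 rises to a double bond, and C1-C6 drops to a single bond. The methyl group and the bromophenyl ring stay on C7 and C1.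

The saddle point of this step and the minima on both sides were optimised at B3LYP-D3(BJ)/def2-SVP in gas phase. Single points at B3LYP-D3(BJ)/def2-TZVP and M06-2X/6-31G(d) were then taken on those geometries. What does each of these two levels do to the barrier, and how high does the barrier stand at each level? Unless something else is named, an energy here is an electronic energy at B3LYP-D3(BJ)/def2-SVP in the gas phase, and a barrier is counted from the reactant at its lowest located minimum.

One of the two single-point levels shares its density functional with the geometry's own level and differs in basis set; the other differs in both. Going from B3LYP-D3(BJ)/def2-SVP to B3LYP-D3(BJ)/def2-TZVP//B3LYP-D3(BJ)/def2-SVP, in electronic energy in the gas phase, raises the barrier, counted from the reactant at its lowest located minimum, by 4.9 kcal/mol. Going from B3LYP-D3(BJ)/def2-SVP to M06-2X/6-31G(d)//B3LYP-D3(BJ)/def2-SVP, in electronic energy in the gas phase, raises the barrier, counted from the reactant at its lowest located minimum, by 10.2 kcal/mol. What, then, are the barriers themselves? On the geometries optimised at B3LYP-D3(BJ)/def2-SVP, the saddle point's and those of the minima on both sides, the barrier in electronic energy above the reactant at its lowest located minimum in the gas phase comes to 23.4 kcal/mol at B3LYP-D3(BJ)/def2-SVP, 28.3 kcal/mol at B3LYP-D3(BJ)/def2-TZVP and 33.6 kcal/mol at M06-2X/6-31G(d).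

The other quantity open at each level is the energy between the ring and the two separated products, the open-chain compound and sulfur dioxide. The calculation has a reaction energy in electronic energy between the separate, relaxed molecules of the two sides at B3LYP-D3(BJ)/def2-SVP in the gas phase that comes to 11.6 kcal/mol. Next stands a reaction energy in electronic energy between the separate, relaxed molecules of the two sides at B3LYP-D3(BJ)/def2-TZVP//B3LYP-D3(BJ)/def2-SVP in the gas phase that comes to 15.3 kcal/mol. The third entry is a reaction energy in electronic energy between the separate, relaxed molecules of the two sides at M06-2X/6-31G(d)//B3LYP-D3(BJ)/def2-SVP in the gas phase that comes to 18.4 kcal/mol. Outside that comparison, ωB97M-V/def2-TZVP, which benchmarks usually find more accurate, gives this step a barrier of 37.5 kcal/mol and a reaction energy of +19.5 kcal/mol on the same geometries.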